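A: Begin with what the forecaster could see. It had the reactant `Fc1cccc([C:9]([S:5][CH2:1][CH:8]=[CH2:7])=[CH2:3])c1`, the product `Fc1cccc([C:9](=[S:5])[CH2:3][CH2:7][CH:8]=[CH2:1])c1`, the list of bonds that change, the boat shape of the ring, and the method. It had no energy, no length and no bond order from the calculation.

B: Then read the structures with me. What is bonded to what?

A: C9 carries the fluorophenyl ring, the sulfur S5 and the terminal methylene C3. S5 is joined to C1, C1 to C8, and C8 to the terminal methylene C7. In the product C3 is joined to C7 and the sulfur has let go of C1.

B: So C3-C7 forms and S5-C1 breaks. And the rest of the ring?

A: C9-S5 rises to a double bond, and so does C1-C8. C3-C9 drops to a single bond, and C8-C7 does likewise. The reacting atoms S5, C9, C3, C7, C8 and C1 make a ring of six atoms at the saddle point, in the boat form.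

B: How did the forecaster get from there to a barrier?

A: The forecaster reasoned that the bond from sulfur to carbon is long and weak, so its breaking should be easy. It thought the aryl group on C9 would steady the saddle point somewhat, and that the distant fluorine would matter hardly at all. The forecaster assumed a base value for this kind of shift and expected the boat form to add a penalty on top.

B: And the look of the saddle point?

A: The forecaster judged that the thioketone would give the reaction only a limited driving force. It therefore expected a saddle point in the middle of the path, and it expected both partial bonds to be stretched to a like degree. The forecaster pictured the new carbon-carbon contact as still long, and it pictured the sulfur-carbon bond as clearly lengthened beyond its normal value.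

B: Good. Geometry next. Where does the carbon-carbon contact stand?

A: The optimised saddle point has C3-C7 measuring 2.19 Å at the transition state, on the way to C3-C7 measuring 1.55 Å at the product end of the path. The blind forecast of 2.35 Å for C3-C7 at the transition state was 0.16 Å too long.

B: And the bond at sulfur?

A: It starts as S5-C1 measuring 1.83 Å at the reactant end of the path, and the saddle point shows S5-C1 measuring 2.42 Å at the transition state. On that length, the forecast of 2.45 Å for S5-C1 was 0.03 Å too long, which counts as a hit.

B: Is it a proper saddle point, and what moves in it?

A: It carries a single imaginary frequency of 381i cm-1. Within that motion, of the stretching of the two forming and breaking bonds in the imaginary mode, C3-C7 makes up 72%, and of the stretching of the two forming and breaking bonds in the imaginary mode, S5-C1 makes up 28%. As for the course of the path, the path runs in one stage.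

B: Lengths are one measure. What do the bond orders say? Give me the convention before you quote any.

A: The convention: charges are IAO charges and bond orders are Wiberg bond orders in the IAO basis, at B3LYP-D3(BJ)/def2-SVP. The two sigma bonds appear as C3-C7 with a bond order of 0.40 at the transition state and S5-C1 with a bond order of 0.42. Around the ring one finds C9-S5 with a bond order of 1.37, C1-C8 with a bond order of 1.48 and C3-C9 with a bond order of 1.45. The sixth is C8-C7 with a bond order of 1.45.

B: How far along is each of the sigma bonds?

A: By bond order, C3-C7 stands at 41% of its change in bond order, and S5-C1 stands at 57% of its change in bond order. Across both, the two forming and breaking bonds have made 49% of their change in bond order on average. The blind forecast that the transition state would be central holds: this is a central transition state.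

B: Does sulfur change its charge on the way?

A: The sulfur goes from a charge of 0.15 e on S5 at the reactant end of the path to a charge of -0.06 e on S5 at the transition state. For the methylene carbon the calculation finds a charge of -0.33 e on C3 at the reactant end of the path and then a charge of -0.25 e on C3 at the transition state.

B: Now the energies. State how they are counted.

A: One sentence covers it: unless something else is named, an energy here is a free energy (harmonic, 1 M) at ωB97M-V/def2-TZVP on geometries from B3LYP-D3(BJ)/def2-SVP in the gas phase, and a barrier is counted from the minimum at the reactant end of the path. Between the two minima the computation returns a reaction energy of -2.2 kcal/mol in free energy (harmonic, 1 M) between the minima at the two ends of the path at ωB97M-V/def2-TZVP//B3LYP-D3(BJ)/def2-SVP in the gas phase.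

B: And how high is the climb through the boat?

A: The boat saddle point stands at a barrier of 30.7 kcal/mol in free energy (harmonic, 1 M) above the minimum at the reactant end of the path at ωB97M-V/def2-TZVP//B3LYP-D3(BJ)/def2-SVP in the gas phase. Here the blind forecast of 31.0 kcal/mol for the barrier in free energy (harmonic, 1 M) above the minimum at the reactant end of the path at ωB97M-V/def2-TZVP//B3LYP-D3(BJ)/def2-SVP in the gas phase was 0.3 kcal/mol too high, which counts as a hit.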